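Take the reaction as drawn: `[BH3-:9][NH3+:7].C[C:1](CCC#N)=[O:5]>>[BH2:9][NH2:7].C[C@@H:1](CCC#N)[OH:5]`. What sits at the reacting atoms? On the left, B9 and N7 each carry three hydrogens, with a formal minus charge on B9 and a formal plus charge on N7. C1 is the carbonyl carbon of a ketone: you find a methyl group on it, a chain of two methylene groups ending in the cyano group, and O5 as its doubly bonded oxygen. The step drawn here, read from left to right, is a transfer of two hydrogens from an amine borane to a carbonyl group. Which bonds change? H9 passes from B9 to C1: B9-H9 breaks and H9-C1 forms. H7 passes from N7 to O5: H7-N7 breaks and H7-O5 forms. C1-O5 drops to a single bond. What do you have on the right? B9 and N7 each carry two hydrogens and no formal charge, and C1, drawn with a defined configuration, bears the former H9 and the hydroxyl oxygen O5. All barriers rest on electronic energies from B3LYP-D3(BJ)/def2-SVP; nothing was optimised in a solvent model: the gas-phase geometries are kept, and the energy in such a model is computed on them as they are; barriers are heights above the separated molecules. In a conductor-like polarizable continuum model of acetonitrile this step's barrier is 9.7 kcal/mol; in the SMD (solvation model based on density) continuum model of acetonitrile it is 11.0 kcal/mol, and the shift is +1.3 kcal/mol. Looking at all 292 counted steps of this class, the median of the shifts is +1.4 kcal/mol, and +1.1 kcal/mol to +1.6 kcal/mol is the span of eight in ten; this step is one of the counted; it lies within that span. With a further step of the class in view, add 1.4 kcal/mol to its barrier in the conductor-like model of acetonitrile to estimate the one in the SMD model of acetonitrile, plus or minus 0.3 kcal/mol, the span's greatest distance from the median; the margin tells how well the one model's barrier can stand in for the other's, nothing on either model's accuracy. On the present step 9.7 kcal/mol plus 1.4 kcal/mol comes out at 11.1 kcal/mol; in the SMD model of acetonitrile the calculation finds 11.0 kcal/mol; the gap, 0.1 kcal/mol, lies inside the margin; without the 1.4 kcal/mol of the rule the gap is 1.3 kcal/mol.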